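The question is which bonds change in `c1cncc(/[C:1](=[CH:6]/[CH:9]=[CH2:7])[CH:4]=[CH2:8])c1>>c1cncc([C:1]2=[CH:4][CH2:8][CH2:7][CH:9]=[CH:6]2)c1`, and how far the barrier of this step is corrected between two kinds of energy. C7-C8 has to be made, and the double bonds C7-C9, C6-C1 and C4-C8 have to be given up.

As drawn, from left to right, this step is a 6 pi electrocyclic ring closure.

The reactant is an open-chain triene that carries a pyridine ring. Its chain of six carbons runs C8, C4, C1, C6, C9, C7, with double bonds between C8 and C4, between C1 and C6, and between C9 and C7. The two ends, C7 and C8, are methylene ends with two hydrogens each. C4, C6 and C9 bear one hydrogen each. C1 bears no hydrogen: it carries the pyridine ring, joined through a ring carbon that is separated from the nitrogen by one further ring carbon. As drawn, C4 and C9 stand on the same side of the double bond between C1 and C6, and the pyridine ring stands opposite C9.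

C7-C8 forms between the two methylene ends and closes the chain into a ring. C7-C9 drops to a single bond, C6-C1 drops to a single bond, and C4-C8 drops to a single bond. C9-C6 rises to a double bond, and C1-C4 rises to a double bond. No bond breaks outright, and no hydrogen changes its carbon.

The product `[CH:9]1=[CH:6][C:1](c2cccnc2)=[CH:4][CH2:8][CH2:7]1` has a new six-membered carbon ring, a cyclohexadiene. C7 and C8 are now its two adjacent methylene groups, C4, C6 and C9 are ring carbons with one hydrogen each, and C1 is the ring carbon that carries the pyridine ring.

Both barriers count from the reactant at its lowest located minimum, at B3LYP-D3(BJ)/def2-SVP, with geometries and harmonic frequencies of that level, as an ideal gas at 298.15 K and 1 atm; in this class one molecule passes through the saddle point. From electronic to Gibbs free energy a barrier adds three changes: zero-point energy, thermal enthalpy, and entropy times minus the temperature. In electronic energy 26.5 kcal/mol, in free energy 27.0 kcal/mol: this reaction's correction comes to +0.5 kcal/mol. One molecule keeps its translation and nearly all its rotation: the entropy term alone comes to +1.5 kcal/mol. 173 reactions of the class are counted: their median correction is +0.8 kcal/mol, and four of five run from 0.0 kcal/mol to +1.3 kcal/mol; here it lies inside that range. Among these reactions a correction of +0.8 kcal/mol brought the electronic barrier to the one in free energy, within a margin of 0.8 kcal/mol, in at least four cases in five. This reaction's own sum, 27.3 kcal/mol, misses the computed 27.0 kcal/mol by 0.3 kcal/mol: inside the margin.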